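Look at the drawing of `COC(=O)[C:2]1=[C:3](c2ccco2)[CH2:1][C:4](=O)[O:6][CH2:5]1` and start with what hangs on the atoms that react. C2 carries a methyl ester, and C3 carries a furyl group, joined to C3 through the ring carbon next to the furan oxygen. These two carbons share the one carbon-carbon double bond of the main ring. C3 has the methylene carbon C1 as its other ring neighbour, and C2 has the methylene carbon C5. C1 sits next to the carbonyl carbon C4, and C5 sits next to the ring oxygen O6, which closes the ring through its link to C4. Counted round, that ring is six-membered, with five carbons and one oxygen. It is a cyclic ester, and the methyl ester hangs off it as a separate group.

The step takes this ring apart. C1-C4 breaks and C5-O6 breaks, and C4 leaves the ring, taking O6 and its carbonyl oxygen with it. O6-C4 rises to a double bond, which gives carbon dioxide, `O=C=O`. On the carbon side of the cut, C1-C3 rises to a double bond, C2-C5 rises to a double bond, and C3-C2 drops to a single bond. What remains is an open chain of four carbons, C1, C3, C2 and C5 in that order: the diene `[CH2:5]=[C:2]([C:3](=[CH2:1])c1ccco1)C(=O)OC`. C1 and C5 are its two methylene ends. The methyl ester stays on C2 and the furyl group stays on C3, so these two groups stand side by side on the two inner carbons of the diene.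

38 reactions that we have computed ourselves make up a card of this reaction's class: each, as drawn, a retro-hetero-Diels-Alder loss of carbon dioxide from a 3,6-dihydro-2-pyranone to a diene, each with a path that joins its two ends; all of them start from a 3,6-dihydro-2-pyranone with groups at positions 4 and 5, and have an aryl or hetaryl group as their varied group; of this reaction the same holds, and the card was counted without it. At ωB97M-V/def2-TZVP//B3LYP-D3(BJ)/def2-SVP in the gas phase, all energies are electronic; a barrier counts from the minimum at the reactant end of the path. On the card the middle eight tenths of the barriers run from 43.0 kcal/mol to 48.5 kcal/mol, around a median of 44.5 kcal/mol: that median is the estimate for this reaction. Tried on its own members, each left out in turn, the median of the others misses the calculated barrier by 1.7 kcal/mol on the mean; 71% of these estimates lie within two kcal/mol. This reaction's barrier from the calculation itself is 43.3 kcal/mol. Against the card's middle eight tenths this barrier lies inside the span. The estimate is 1.2 kcal/mol too high; this miss is about as large as the card's mean error, 1.7 kcal/mol. At the saddle point, C1-C4: between 1.70 Å and 1.78 Å in eight of ten of the card's reactions, 1.75 Å in their median, which is the estimate, 1.72 Å in the calculation, 0.03 Å apart; C5-O6: between 2.17 Å and 2.25 Å in eight of ten of the card's reactions, 2.22 Å in their median, which is the estimate, 2.28 Å in the calculation, 0.06 Å apart. The saddle point is central, judged by how far the bond changes have come.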